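Start with what is drawn. The reactant `C[C:2](C)([CH:9]=O)[CH2:5][O:1]N` has a quaternary carbon, C2, that carries two methyl groups, the formyl carbon C9 and the methylene carbon C5. C5 is bonded to the oxygen O1, and O1 bears an amino group. The products are the alkene `[CH2:5]=[C:2](C)C` and the formate `N[O:1][CH:9]=O`. To get there, the formyl group has to move from carbon to oxygen. C9-O1 forms. C2-C9 breaks, and C5-O1 breaks as well. C2-C5 rises to a double bond. The atoms C2, C5, O1 and C9 make up a ring of four atoms at the transition state.

What would one expect from this picture alone? The forecaster reasoned that a thermal shift through such a small ring is awkward, so the climb should be costly. It thought that the two methyl groups on C2 would help somewhat, since that carbon could carry some positive character. The forecaster pictured the lone pair on O1 reaching for the carbonyl carbon, so that the contact between O1 and C9 should tighten ahead of everything else. The ring was then expected to come apart, and the forecaster thought the bond from C5 to O1 would go later, since its cleavage should need the alkene to be forming. On the same reasoning the path should show two recognisable parts through a single saddle point, an association and then a fragmentation. The forecaster concluded that the saddle point would sit roughly midway through the transformation.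

Now to the computed path, taken from the reactant end. Two conventions come ahead of the numbers: what follows is electronic energy at B3LYP-D3(BJ)/def2-SVP in the gas phase wherever nothing else is named, with each barrier counted from the minimum at the reactant end of the path; and by bond order is meant the Wiberg bond order in the IAO basis, by charge the IAO charge.

The place to look at the start is the gap between the oxygen and the formyl carbon, alongside the two bonds that are to be given up. There, at 1% of the stretch of the path in which the bonds change the electronic energy at B3LYP-D3(BJ)/def2-SVP in the gas phase is 8.6 kcal/mol above the minimum at the reactant end of the path, with C9-O1 at 2.17 Å (bond order 0.12), C2-C9 at 1.54 Å (0.93), C5-O1 at 1.44 Å (0.94).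

Next, look at the same three bonds at the top of the path. Here at 63% of that stretch the energy is 54.6 kcal/mol, with C9-O1 at 1.61 Å (bond order 0.65), C2-C9 at 1.91 Å (0.48), C5-O1 at 1.97 Å (0.34). Where does the saddle point lie? In the calculation, the transition state lies at 63% of the stretch of the path in which the bonds change. As to its position, the blind forecast that the transition state would be central holds: judged by how far the bond changes have come, the transition state is central.

How do the three bonds share out the path between them? Along the computed path, C9-O1 reaches half of its change at 56% of the stretch of the path in which the bonds change, and C5-O1 reaches half of its change at 56% of that stretch. For the carbon-carbon bond that gives up the formyl group, C2-C9 reaches half of its change at 63% of that stretch. On the sequence of the two bonds to oxygen: the blind forecast that C9-O1 would change before C5-O1 along the path stays open: the calculation does not settle it. The forecast that the path would run in two stages does not hold: along the path the bonds change in one stage.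

That leaves the height of the climb. The path itself has a barrier of 54.6 kcal/mol in electronic energy above the minimum at the reactant end of the path at B3LYP-D3(BJ)/def2-SVP in the gas phase. A single-point energy on the same geometries yields a barrier of 58.5 kcal/mol in electronic energy above the minimum at the reactant end of the path at ωB97M-V/def2-TZVP//B3LYP-D3(BJ)/def2-SVP in the gas phase. Regarding the height, the blind forecast of 50.0 kcal/mol for the barrier in electronic energy above the minimum at the reactant end of the path at B3LYP-D3(BJ)/def2-SVP in the gas phase came out 4.6 kcal/mol too low.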